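How high is the barrier of the step `[c:10]1([O:8][C:4](C)([CH:7]=[CH2:11])C)c(C[C@@H]2[C@@]3([C@H](C(C)(CCC3)C)CC[C@@]2(C)O)C)c([cH:2][c:5](C)[cH:9]1)O>>[C@@]1(C)(O)[C@@H]([C@]2(C)[C@H](C(C)(C)CCC2)CC1)CC1[C:10]([C@@H:9]([CH2:11][CH:7]=[C:4](C)C)[C:5](=[CH:2]C=1O)C)=[O:8]`, and how long are C11-C9 and C4-O8 at its transition state?

Seeing the structures, the forecaster thought of the ring. It reasoned that the ring would give up its benzene character in the dienone product, and that this cost would weigh on the barrier. It expected the two methyl groups on C4 to weaken the breaking bond and to stabilise the allyl fragment at its oxygen-bearing end. The trisubstituted alkene of the product should help as well. The hydroxyl group meta to C10 should have only a small effect. The large terpenoid side chain should be a spectator. The forecaster concluded that these features should bring the barrier below that of the unsubstituted parent. The forecaster pictured the transition state as an allyl fragment held over a phenoxyl-like ring. It reasoned that the tertiary centre would let go easily, so C4-O8 should be stretched a good deal. It also expected a long C11-C9 contact, since the step should cost energy or nearly so and a carbon-carbon contact should be inherently long, but the first of these arguments is mistaken, as an uphill step favours a later transition state with a shorter forming bond.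

The reaction is the Claisen rearrangement of an allyl aryl ether.

In the reactant the ring carbon C10 carries O8, and O8 carries C4. C4 bears two methyl groups and C7, and C7 ends in the methylene carbon C11. C11-C9 forms and C4-O8 breaks. As drawn, O8-C10, C7-C4 and C5-C2 rise to double bonds, while C11-C7, C10-C9 and C9-C5 drop to single bonds. In the product C9 carries a hydrogen and the chain through C11, C7 and C4, and O8 is a ketone oxygen on C10.

Now the height of the step. A neural network potential named OrbMol v2 produced the coordinates and energies. Numbers mean gas-phase electronic energy, counted from the path's first minimum. For this step the calculation gives a 30.7 kcal/mol barrier. The blind guess of 30.0 kcal/mol for the barrier turned out 0.7 kcal/mol too low. Reactant and product differ by a reaction energy of 0.5 kcal/mol from start to end of the path. The path began from a single starting conformer.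

Next comes the saddle point itself. Wiberg bond orders were taken from GFN2-xTB. The two drawn bonds there show C11-C9 with a bond order of 0.32 in the transition structure and C4-O8 with a bond order of 0.31. Within the carbon ring the same structure has C10-C9 with a bond order of 1.21, C9-C5 with a bond order of 1.25 and C5-C2 with a bond order of 1.55. Outside that ring it has O8-C10 with a bond order of 1.39, C7-C4 with a bond order of 1.37 and C11-C7 with a bond order of 1.51.

Last, the lengths. The reactant shows C4-O8 at 1.45 Å at the path's start, and the product shows a C11-C9 length of 1.57 Å in the path's last minimum. The saddle point has C4-O8 measuring 2.06 Å at the saddle. The forecast of 2.33 Å for C4-O8 lay 0.27 Å too long. The forming contact in that structure shows C11-C9 at 2.19 Å at the saddle point. The forecast of 2.45 Å for C11-C9 came out 0.26 Å too long. The potential approximates ωB97M-V/def2-TZVPD. To agree with DFT on steps of this kind, the energy of the saddle point was lowered by three tenths of a kcal/mol.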